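`Cl[C:2]([CH:4]=[C:10]=[O:8])=[O:3].C1CC1[CH:9]=[O:5]`

Which atoms join in this step, and which bonds change between the two sides? Read off the drawing, a chlorine sits on C2, next to the carbonyl oxygen O3, while a hydrogen and a cyclopropyl ring sit on C9, next to the aldehyde oxygen O5: `Cl[C:2]([CH:4]=[C:10]=[O:8])=[O:3].C1CC1[CH:9]=[O:5]>>Cl[C:2]1=[CH:4][C:10](=[O:8])[O:5][C@@H:9](C2CC2)[O:3]1`. As drawn, from left to right, this step is a [4+2] cycloaddition of an alpha-oxoketene with a carbonyl compound to a 1,3-dioxin-4-one. The left side holds two molecules. The first, `[O:8]=[C:10]=[CH:4][C:2](=[O:3])Cl`, is a ketene, with O8 on the ketene carbon C10 and an acid chloride group on C4; C2 is the carbon of that group. The second, `[O:5]=[CH:9]C1CC1`, is cyclopropanecarbaldehyde, an aldehyde with C9 as its carbonyl carbon. The right side holds one molecule, `[O:8]=[C:10]1[CH:4]=[C:2](Cl)[O:3][C@H:9](C2CC2)[O:5]1`, with a six-membered ring made of C2, C4, C10, O5, C9 and O3. Two bonds are new on this side: O3-C9 forms between the acid chloride oxygen and the aldehyde carbon, and C10-O5 forms between the ketene carbon and the aldehyde oxygen. No bond breaks as drawn. O3-C2 drops to a single bond, C4-C10 drops to a single bond, C9-O5 drops to a single bond, and C2-C4 rises to a double bond. In the product C9 is a stereocentre bonded to both O3 and O5, drawn as one enantiomer. A single level serves throughout, B3LYP-D3(BJ)/def2-SVP in the gas phase, for geometries and harmonic frequencies too; in this class two molecules become one; both reaction energies are differences between the separate, relaxed molecules of the two sides, product side less reactant side; each species counts as an ideal gas at 1 atm, 298.15 K. For this step the calculation gives a reaction energy of -18.5 kcal/mol in electronic energy and of 0.3 kcal/mol in free energy: its correction is +18.8 kcal/mol. By itself the entropy term is +15.3 kcal/mol: of two molecules' translation and rotation only one molecule's is left in the product; the remaining +3.5 kcal/mol of the correction comes from zero-point energy and thermal enthalpy. Leaving the class aside and counting all 22,021 computed steps in which two molecules become one, none larger than 28 non-hydrogen atoms, the median of the corrections is +18.1 kcal/mol and four in five fall between +16.1 kcal/mol and +19.7 kcal/mol; for a step whose class is not counted, that gives: electronic reaction energy plus 18.1 kcal/mol, margin 2.0 kcal/mol. The margin is too narrow for some kinds of joining, though, whose correction is only about 15 kcal/mol. +19.7 kcal/mol is the median correction of 473 counted steps of this one class; four in five of them lie from +18.8 kcal/mol to +20.5 kcal/mol; this step's own correction lies at the lower end of that range. The class's rule gives a further step's reaction energy in free energy as its electronic reaction energy plus 19.7 kcal/mol, give or take 0.9 kcal/mol, as far as that range reaches from the median; neither margin says how accurate a reaction energy is at this level: each measures the spread of the correction. This step by the coarser rule: -0.4 kcal/mol, against 0.3 kcal/mol from the calculation, a gap of 0.7 kcal/mol, inside that rule's margin of 2.0 kcal/mol. With the class's median instead, -18.5 kcal/mol plus 19.7 kcal/mol makes 1.2 kcal/mol, 0.9 kcal/mol away from the computed 0.3 kcal/mol, inside the class's margin of 0.9 kcal/mol; the nearer estimate is the coarser one.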